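`C[N+:9](=[CH2:2])[C-:1](C(F)(F)F)[C:6](CC#N)=[O:8]>>C[N:9]1[CH2:2][O:8][C:6](CC#N)=[C:1]1C(F)(F)F`

`CCC[C:6]([C-:1](C(F)(F)F)[N+:9](C)=[CH2:2])=[O:8]>>CCC[C:6]1=[C:1](C(F)(F)F)[N:9](C)[CH2:2][O:8]1`

Read from left to right, both reactions drawn here are of one class: each is a ring closure of an acyl azomethine ylide to a 4-oxazoline.

The cyanomethyl member and the propyl member share the same chain of five reacting atoms: O8, C6, C1, N9 and C2. In each starting molecule, C1 carries the negative charge and a trifluoromethyl group. N9 carries the positive charge and a methyl group, and it is doubly bonded to C2, a methylene end. C6 is a ketone carbon, doubly bonded to O8 and singly bonded to C1. One new bond forms, C2-O8, and none breaks. This closes a five-membered ring of N9, C2, O8, C6 and C1. In the same step, N9-C2 drops to a single bond, C6-O8 drops to a single bond, and C1-C6 rises to a double bond. The one group that changes stands on C6: a cyanomethyl group in the cyanomethyl member, a propyl group in the propyl member. C6 forms no new bond itself, but it is a ring atom directly next to O8, one end of the new bond. Each product is a neutral oxazoline with the methyl group on N9, the trifluoromethyl group on C1 and the changed group on C6.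

Every barrier below is an electronic energy in the gas phase; for either member a barrier is the height above the reactant at its lowest located minimum; a gap is called only where it is larger than 1.0 kcal/mol; no structure is optimised anew for either level: the geometries are those of B3LYP-D3(BJ)/def2-SVP.

At M06-2X/def2-TZVP the barrier is 6.2 kcal/mol for the cyanomethyl member and 4.0 kcal/mol for the propyl member, a gap of 2.2 kcal/mol with the propyl member as the lower.

The cyanomethyl member's barrier stands at 3.2 kcal/mol and the propyl member's at 1.3 kcal/mol at ωB97M-V/def2-TZVP: the propyl member has the lower barrier, by 1.9 kcal/mol.

From M06-2X/def2-TZVP to ωB97M-V/def2-TZVP the cyanomethyl member's barrier moves by -3.0 kcal/mol and the propyl member's by -2.7 kcal/mol; the gap, the propyl member's barrier less the cyanomethyl member's, goes from -2.2 kcal/mol to -1.9 kcal/mol: a move of 0.3 kcal/mol.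

Across 30 counted pairs of 33 reactions in this class, a gap moves by 0.1 kcal/mol in the median where a barrier moves by 2.7 kcal/mol (sizes alone), and by 0.2 kcal/mol or less in eight pairs of ten; of the 12 pairs with a called gap at M06-2X/def2-TZVP the order is the same at ωB97M-V/def2-TZVP for 12, the other way round for none and too close to call for none; this pair is among those counted.

Should a further pair of this class come up, the gap at M06-2X/def2-TZVP carries over to ωB97M-V/def2-TZVP as it is, within 0.2 kcal/mol in eight cases of ten; a single barrier is another matter: its median move, 2.7 kcal/mol, is at least twice the gap's, 0.1 kcal/mol; what is counted is what the change of level does to a pair's gap, not the error of either level.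

This pair's gap moves by 0.3 kcal/mol, beyond the allowance of 0.2 kcal/mol; the order of the two holds, with the propyl member the lower at M06-2X/def2-TZVP as at ωB97M-V/def2-TZVP.

How often such an estimate holds was counted on some computed cases of the class; for further cases it may hold less often.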